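Start with the groups at the reacting atoms, read straight off the drawing: `CN(C)C(=O)[C:5]1=[C:1](C)[C:6](=[O:7])[C:9](=[O:2])[O:4]1>>CN(C)C(=O)[C:5]([C:1](C)=[C:6]=[O:7])=[O:4].[C-:9]#[O+:2]`. C5 carries the dimethylamide group, joined through that group's carbonyl carbon, and C1 carries a methyl group. As drawn, from left to right, this step is a loss of carbon monoxide from a furan-2,3-dione to an alpha-oxoketene.

On the left stands one molecule, `C[C:1]1=[C:5](C(=O)N(C)C)[O:4][C:9](=[O:2])[C:6]1=[O:7]`, a five-membered ring of one oxygen and four carbons. In that ring C5 and C1 share a double bond, C6 is a ketone carbon bearing O7, and C9 is a carbonyl carbon bearing O2, bonded to C6 on one side and to O4 on the other. On the right stand two molecules. One is `CC(=C=O)C(=O)C(=O)N(C)C`, an open chain, and the other is `[C-:9]#[O+:2]`, carbon monoxide, made up of C9 and O2.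

Two bonds break: O4-C9 and C9-C6. Both belong to C9, which leaves the ring with O2 attached. No pair of atoms that was unbonded on the left is bonded on the right; the new bonds of the product side are new in their drawn order. O4-C5 rises to a double bond, making C5 a ketone carbon that keeps the dimethylamide group. C6-C1 rises to a double bond, and C1-C5 drops to a single bond. C1, with its methyl group, is now the substituted end of the ketene. C9-O2, double in the ring, is drawn triple in carbon monoxide, with a formal minus charge on C9 and a formal plus charge on O2.

Geometries, harmonic frequencies and energies are all computed at B3LYP-D3(BJ)/def2-SVP in the gas phase; the class is one in which one molecule becomes two; for both reaction energies the reactant side's energy is taken off the product side's: a difference between the separate, relaxed molecules of the two sides; free energies are for ideal gases at 298.15 K, each species at 1 atm. The electronic reaction energy of this step, 22.5 kcal/mol, becomes 7.7 kcal/mol in free energy: the correction amounts to -14.8 kcal/mol. By itself the entropy term is -12.4 kcal/mol: each of the two products has translation and rotation of its own, where the one reactant had a single share; beside the entropy term stands -2.4 kcal/mol of zero-point energy and thermal enthalpy. Whatever the class, over 8,144 computed steps in which one molecule becomes two, the largest with 24 non-hydrogen atoms, the corrections centre on a median of -15.1 kcal/mol, with four in five between -17.1 kcal/mol and -13.3 kcal/mol; for a step whose class is not counted, that gives: electronic reaction energy less 15.1 kcal/mol, margin 2.0 kcal/mol. The margin is too narrow for some kinds of splitting, though, which take off about 18 kcal/mol. Within the class, over 350 counted steps, the correction has its median at -15.7 kcal/mol; -16.2 kcal/mol to -14.9 kcal/mol holds four of five; the step told here stands over that range. On a further step of the class the estimate of the reaction energy in free energy is its electronic reaction energy less 15.7 kcal/mol, give or take 0.8 kcal/mol, as far as that range reaches from the median; what the margin covers is the correction's spread, not the error of a reaction energy. Here the rule by the count of molecules yields 7.4 kcal/mol and the calculation 7.7 kcal/mol: a gap of 0.3 kcal/mol, inside that rule's margin of 2.0 kcal/mol. By the class's rule the estimate is 22.5 kcal/mol less 15.7 kcal/mol, or 6.8 kcal/mol: a gap of 0.9 kcal/mol to the computed 7.7 kcal/mol, outside that rule's margin of 0.8 kcal/mol; the nearer estimate is the coarser one. On the same geometries the more reliable ωB97M-V/def2-TZVP gives this step an electronic reaction energy of +14.9 kcal/mol.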